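Question: for the addition of `[NH2:6][N:4]=O` across the double bond of `[CH2:2]=[N:5]C` to give `C[N:5]([CH2:2][NH2:6])[N:4]=O`, what would one forecast from the structures alone for the barrier, for the lengths of C2-N6 and N6-N4 at the transition state and for the position of that transition state, and what does the calculation give?

On seeing the structures, the forecaster thought of an insertion of the imine double bond into the bond between the two nitrogen atoms of the other molecule. As drawn, C2-N6 forms, N5-N4 forms and N6-N4 breaks. The reacting atoms C2, N5, N4 and N6 make up a ring of four atoms at the transition state.

The forecaster reasoned that a four-centre process of this kind should be electronically disfavoured unless the two molecules were strongly polarised toward each other. It thought that the polarity available here would be too small to help. The forecaster argued that the lone pair of the amino nitrogen would be spread into the nitroso group, so that the bond to be broken should be short and should resist stretching. The same spreading, the forecaster reasoned, would weaken the amino nitrogen as a nucleophile. The imine carbon was thought to be only a mildly activated electrophile. The forecaster judged that the overall change would be close to thermoneutral, so that no pull from the product side should ease the climb. The forecaster concluded that the barrier should be high.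

For the position of the transition state the forecaster reasoned from the same near-thermoneutral balance. It thought that a ring of four reacting atoms would need partial bonding everywhere at once, and it expected a central transition state. The new bond from carbon to nitrogen should then be only partly made. The breaking bond between the nitrogen atoms should be stretched beyond its starting length, and the forecaster thought that it would be not yet cut.

Now the calculation. To name the molecules, partner A is `[CH2:2]=[N:5]C`, which bears C2 and N5, and partner B is `[NH2:6][N:4]=O`, which bears N4 and N6. Geometry comes before energy. The optimised saddle point has C2-N6 measuring 1.93 Å at the transition state, against C2-N6 measuring 1.45 Å at the product end of the path. On this distance, the blind forecast of 1.95 Å for C2-N6 at the transition state came out 0.02 Å too long, which counts as a hit.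

The bond that has to go is N6-N4. It starts with N6-N4 measuring 1.32 Å at the reactant end of the path, and the saddle point shows N6-N4 measuring 1.81 Å at the transition state. The forecast of 1.75 Å for N6-N4 came out 0.06 Å too short, which counts as a hit.

The third bond of the ring, on which the forecaster committed to nothing, is N5-N4. In the computed structure N6-N4 at the transition state, 1.81 Å, is shorter than N5-N4, 2.15 Å. The vibration that carries the system over the saddle point has a single imaginary frequency of 546i cm-1, and of the stretching of the three forming and breaking bonds in the imaginary mode, C2-N6 makes up 82%.

Next the height of the climb. For what follows, energies are given in electronic energy at ωB97M-V/def2-TZVP//B3LYP-D3(BJ)/def2-SVP in the gas phase, unless something else is named, and a barrier is counted from the separated molecules. Splitting the climb between the two molecules, the calculation finds that the electronic distortion energy of partner B at B3LYP-D3(BJ)/def2-SVP in the gas phase, 30.1 kcal/mol, is larger than that of partner A, 7.1 kcal/mol. At the level of the geometry itself there is a barrier in electronic energy above the separated molecules at B3LYP-D3(BJ)/def2-SVP in the gas phase that comes to 40.3 kcal/mol. The refined single-point energy leads to a barrier in electronic energy above the separated molecules at ωB97M-V/def2-TZVP//B3LYP-D3(BJ)/def2-SVP in the gas phase that comes to 48.9 kcal/mol. Set against that value, the blind forecast of 38.0 kcal/mol for the barrier in electronic energy above the separated molecules at ωB97M-V/def2-TZVP//B3LYP-D3(BJ)/def2-SVP in the gas phase came out 10.9 kcal/mol too low.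

What remains is where on the path the saddle point lies, and that is read from bond orders. Here bond orders are Wiberg bond orders in the IAO basis and charges are IAO charges, at B3LYP-D3(BJ)/def2-SVP. Bond by bond, C2-N6 stands at 43% of its change in bond order at the transition state, N5-N4 stands at 24% of its change in bond order, and N6-N4 stands at 50% of its change in bond order. Over the ring, on average the three forming and breaking bonds stand at 39% of their change in bond order. As to the position, the blind forecast that the transition state would be central does not hold: the transition state is early.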